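In `C[C@@:9]1(C(F)(F)F)[CH:1]=[CH:8][C:2]1=O` and `C[C@]1(C(F)(F)F)C=CC1=O`, what separates the route to a Z-alkene from the route to an E-alkene?

Before any energy is asked for, the drawings have to be read with care. Each molecule holds a four-membered ring. Its atoms are C9, C1, C8 and C2: C2 carries the carbonyl oxygen, C1 and C8 share the ring double bond, and C9 bears a methyl group and a trifluoromethyl group. The two drawings differ in the stereo mark at C9 and nowhere else. They are mirror images, and the hand drawn is arbitrary: either enantiomer can take either route.

What happens to that ring? On the Z-alkene path the reaction is `C[C@@:9]1(C(F)(F)F)[CH:1]=[CH:8][C:2]1=O>>C/[C:9](C(F)(F)F)=[CH:1]/[CH:8]=[C:2]=O`, and on the E-alkene path it is `C[C@:9]1(C(F)(F)F)[CH:1]=[CH:8][C:2]1=O>>C/[C:9](C(F)(F)F)=[CH:1]\[CH:8]=[C:2]=O`. Read atom by atom, the change is one and the same. C2-C9 breaks and the ring opens. C8-C1 drops to a single bond. C1-C9 rises to a double bond, and C2-C8 rises to a double bond, which leaves C2 doubly bonded to both C8 and the oxygen. The bonds give the two paths no difference to point at. What remains is the name of the new C1-C9 double bond: the Z-alkene `C/C(=C/C=C=O)C(F)(F)F` on one path, the E-alkene `C/C(=C\C=C=O)C(F)(F)F` on the other.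

Three things stay open. How stretched is the breaking bond at each transition state? How high is each barrier? Where does each product lie against its reactant? The drawings answer none of these.

A sceptic fixes the terms before following any bond: by bond order is meant the Wiberg bond order in the IAO basis, at B3LYP-D3(BJ)/def2-SVP. Now the bond that breaks. The optimised structures have C2-C9 at 2.19 Å at the Z-alkene transition state, and C2-C9 at 2.14 Å at the E-alkene transition state.

A length is no energy, and the opening question needs energies. Their convention comes next: here the level is ωB97M-V/def2-TZVP//B3LYP-D3(BJ)/def2-SVP in the gas phase, energies are told in electronic energy and a barrier is measured from the reactant at its lowest located minimum, save where something else is named. How high are the two barriers? In the calculation, from the Z-alkene path to the E-alkene path the barrier in electronic energy above the reactant at its lowest located minimum at ωB97M-V/def2-TZVP//B3LYP-D3(BJ)/def2-SVP in the gas phase goes up by 1.1 kcal/mol, from 29.0 kcal/mol to 30.1 kcal/mol. With both barriers in hand, the Z-alkene path is favoured over the E-alkene path, of the paths computed.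

That verdict still leaves the transition states themselves to compare. Is the breaking bond stretched alike on the two paths? Set side by side, C2-C9 at the Z-alkene transition state, 2.19 Å, is longer than that bond at the E-alkene transition state, 2.14 Å. Where on the path do the saddle points stand? The transition state is late in both paths. What of the products against their reactants? Here the reaction energy in electronic energy between the reactant and the product, each at its lowest located minimum at ωB97M-V/def2-TZVP//B3LYP-D3(BJ)/def2-SVP in the gas phase on the Z-alkene path, -2.7 kcal/mol, is higher than that on the E-alkene path, -4.8 kcal/mol. Last, how far does the gap hang on the level of theory? Beside the first pair of barriers stands a second: the barrier in electronic energy above the reactant at its lowest located minimum at B3LYP-D3(BJ)/def2-SVP in the gas phase on the Z-alkene path, 25.6 kcal/mol, is lower than that on the E-alkene path, 26.9 kcal/mol.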